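Notes to self, starting at the reactant end, where the two partners lie side by side and every bond is still as drawn. One partner is `FC(F)(F)[C:4]#[N+:6][O-:8]`. It has a trifluoromethyl group on C4, a triple bond from C4 to N6, a formal plus on N6 and a formal minus on O8. The other partner is `C/[CH:7]=[CH:1]/C=O`. It has a methyl group on C7, a double bond between C7 and C1, and the aldehyde group on C1. The product is `C[C@H:7]1[C:4](C(F)(F)F)=[N:6][O:8][C@@H:1]1C=O`, a five-membered ring as drawn, with the methyl group still on C7 and the aldehyde still on C1.

Bookkeeping from the drawings. C4-C7 forms. O8-C1 forms. C4-N6 drops to a double bond. C7-C1 drops to a single bond. The formal charges on N6 and O8 are gone in the product. At the transition state the reacting atoms form a ring of five atoms, and the aldehyde's carbonyl group is s-cis to the reacting C7-C1 double bond.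

Questions to carry along the path. Where in the stretch of bond change does the transition state lie? How high is it? Do the two new bonds close in step, or one after the other? How do the two contacts stand near the product end?

Conventions, so I do not mix things up when I reread this: the charges are IAO charges and the bond orders are of Wiberg's kind, in the IAO basis. Also, unless something else is named, an energy here is an electronic energy at B3LYP-D3(BJ)/def2-SVP in the gas phase, and a barrier is counted from the complex of the two partners.

Now walk the path. The thing to watch near the top is the pair of contacts at the two ends of the three-atom unit, carbon to carbon on one side and oxygen to carbon on the other. In the calculation, at 24% of the stretch of the path in which the bonds change the electronic energy at B3LYP-D3(BJ)/def2-SVP in the gas phase is 11.8 kcal/mol above the complex of the two partners, with C4-C7 at 2.20 Å (bond order 0.26), O8-C1 at 2.53 Å (0.14). As for the top itself, the transition state comes at 28% of the stretch of the path in which the bonds change. Its position has a verdict too: judged by how far the bond changes have come, the transition state is early.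

How high is the top? The path's own level gives a 12.0 kcal/mol barrier in electronic energy above the complex of the two partners at B3LYP-D3(BJ)/def2-SVP in the gas phase. A single point on the same geometry comes out as a 14.9 kcal/mol barrier in electronic energy above the complex of the two partners at ωB97M-V/def2-TZVP//B3LYP-D3(BJ)/def2-SVP in the gas phase.

Next question, the sequence of the two new bonds. Computed midpoints help here: C4-C7 is half changed at 39% of the stretch of the path in which the bonds change, and O8-C1 is half changed at 60% of that stretch. On the sequence, along the path O8-C1 lags behind C4-C7. On the shape of the whole change, along the path the bonds change in one stage.

What remains is the product end. Look at the same two contacts again, now as ring bonds, and at the energy beside them. There at 97% of the stretch of the path in which the bonds change the electronic energy at B3LYP-D3(BJ)/def2-SVP in the gas phase is 29.6 kcal/mol below the complex of the two partners, with C4-C7 at 1.53 Å (bond order 0.96), O8-C1 at 1.63 Å (0.82).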